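Student: What has to be made and broken to get from one side to the other in `[H]/[N:1]=[C:5](/C)[CH:6]=[C:4]=C>>C=[C:4]1[NH:1][C:5](C)=[CH:6]1`?

Tutor: Nothing has to be broken outright. One bond has to be made, N1-C4, and three bonds change their order: C6-C4, C5-C6 and C5-N1. The steps of its class are taken from two public data sets and computed anew: those in which the same pattern of bonds between the same elements forms, breaks and changes in order.

Take the open chain on the left and read it from the nitrogen. N1 carries one hydrogen and is doubly bonded to C5. C5 bears a methyl group and is singly bonded to C6. C6 bears one hydrogen and is doubly bonded to C4, and C4 is doubly bonded in turn to a terminal methylene carbon, so C6, C4 and that methylene carbon make up an allene. The molecule is an imine with the allene attached to its imine carbon, and neither side of the reaction carries a formal charge.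

Along the chain, C5 and C6 stand between N1 and C4, so a new bond between these two atoms closes a ring. N1-C4 forms as a single bond. C6-C4 drops to a single bond, C5-C6 rises to a double bond, and C5-N1 drops to a single bond. No hydrogen changes its atom. At the saddle point the reacting atoms form a ring of four atoms.

The product is an isomer of the chain with a new four-membered ring of N1, C5, C6 and C4. N1 now bears two ring bonds and its hydrogen, C5 its methyl group, C6 its hydrogen, and C4 a double bond to the methylene carbon outside the ring.

Both barriers are electronic energies in the gas phase, counted from the minimum at the reactant end of the path, on geometries from B3LYP-D3(BJ)/def2-SVP. -0.2 kcal/mol: by so much this step's barrier moves from B3LYP/def2-SVP, 46.8 kcal/mol, to B3LYP-D3(BJ)/def2-SVP, 46.6 kcal/mol. In its class, 261 steps computed alike, the same change comes to -0.1 kcal/mol in the median and to between -0.7 kcal/mol and +0.4 kcal/mol in eight of ten: this step lies inside that span. The class's median move, -0.1 kcal/mol, is small: what counts on a next step of this class computed alike is the allowance: the barrier at B3LYP/def2-SVP with the median added came within 0.6 kcal/mol of the barrier at B3LYP-D3(BJ)/def2-SVP in eight of ten or more of these steps. This step's own sum, 46.7 kcal/mol, misses its barrier at B3LYP-D3(BJ)/def2-SVP by 0.1 kcal/mol: within the allowance; with nothing added the two barriers lie 0.2 kcal/mol apart; this step is one of the 261 steps counted.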